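`C[C:1](C)(C)[CH:8](N)[OH:5]`

C1-H5, O5-H5 and C1-C8 are the bonds to make and break in `C[C:1](C)(C)[CH:8](N)[OH:5]>>C[CH:1](C)C.N[CH:8]=[O:5]`, and C8-O5 changes order. The class of this step gathers steps that start from one molecule, drawn from two public data sets and recomputed at one level, in each of which, as here, a carbon-hydrogen bond forms, a carbon-carbon bond breaks, a hydrogen-oxygen bond breaks and a carbon-oxygen single bond becomes a double bond. For the class it counts which bonds change and which of them share an atom, nothing else in the molecule; no member has more than 10 non-hydrogen atoms.

The reactant is one neutral open-chain molecule with an amino group and a hydroxyl group on the same carbon, C8. C8 has four single bonds: to C1, to O5, to the amino nitrogen and to one hydrogen. C1 is a quaternary carbon carrying three methyl groups, and its fourth bond runs to C8. O5 is the hydroxyl oxygen, bonded to C8 and H5. In the step H5 passes from O5 to C1: O5-H5 breaks and C1-H5 forms. C1-C8 breaks as well, and that splits the one molecule into two. C8-O5 rises to a double bond. At the saddle point the reacting atoms C1, H5, O5 and C8 stand in a ring of four atoms. The products are neutral too: isobutane, where C1 bears the former H5 and the three methyl groups, and formamide, where C8 bears the amino group, its hydrogen and O5. Counting heavy atoms, the reactant has five carbons, one nitrogen and one oxygen; isobutane takes four of the carbons, formamide the remaining carbon, the nitrogen and the oxygen.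

One level throughout, B3LYP-D3(BJ)/def2-SVP, geometries and harmonic frequencies included; 298.15 K, an ideal gas at 1 atm; in this class one molecule passes through the saddle point; each barrier is taken from the minimum at the reactant end of the path. A Gibbs free energy of activation adds to the electronic barrier the changes in zero-point energy, thermal enthalpy and, times minus the temperature, entropy. For this step the calculation gives 69.7 kcal/mol in electronic energy and 63.5 kcal/mol in free energy: its correction is -6.2 kcal/mol. -1.2 kcal/mol is the entropy term by itself: translation and nearly all rotation of the single molecule carry through to the saddle point unchanged. 191 steps of the class are counted: their median correction is -5.2 kcal/mol, and four of five run from -6.4 kcal/mol to -3.9 kcal/mol; this step's correction lies inside that range. To estimate a further step of this class, take 5.2 kcal/mol off its electronic barrier and expect to be within 1.3 kcal/mol, as for at least four in five counted steps. Tried on this step: 69.7 kcal/mol with 5.2 kcal/mol taken off comes to 64.5 kcal/mol; the calculation gives 63.5 kcal/mol: 1.0 kcal/mol off, inside the margin.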